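`C[Si](C)(C)Oc1cc[c:9](-[c:1]2[n:6][o:7][c:3](=O)[o:5]2)cc1>>C[Si](C)(C)Oc1cc[c:9]([N:6]=[C:1]=[O:5])cc1.O=[C:3]=[O:7]`

`O=[c:3]1[o:7][n:6][c:1](-[c:9]2ccc(C(F)F)cc2)[o:5]1>>O=[C:3]=[O:7].FC(F)c1cc[c:9]([N:6]=[C:1]=[O:5])cc1`

Each of the two reactions drawn here, read from left to right, is a loss of carbon dioxide from a dioxazolone to an isocyanate (the Lossen type).

The single change between the two structures is the group on the ring carbon opposite C9. The trimethylsiloxy member has a trimethylsiloxy group there: an oxygen on the ring, then a silicon carrying three methyl groups. The difluoromethyl member has a difluoromethyl group there: one carbon on the ring, carrying two fluorines and a hydrogen. Note to self: that group is on no reacting atom and on no neighbour of one. C9 is the reacting ring carbon, and the group is across the benzene ring from it. No bond of the group forms or breaks.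

Everything else is shared, and the labels mean the same in both drawings. Each reactant is a benzene ring bonded through C9 to C1 of a five-membered ring, which runs C1, N6, O7, C3, O5 and back to C1. C3 also carries a carbonyl oxygen, and C1-N6 is drawn double. Three bonds break: C9-C1, N6-O7 and C3-O5. One bond forms: C9-N6, so the ring carbon moves its attachment from C1 to N6. C1-O5 rises to a double bond, and so does O7-C3. The products are carbon dioxide, built from C3, O7 and the carbonyl oxygen, and the isocyanate, with N6, C1 and O5 in a chain on C9 and the varied group still in its place on the ring.

No structure is optimised anew for the other kind of energy: geometries and harmonic frequencies are those of B3LYP-D3(BJ)/def2-SVP; either member's barrier starts from the reactant at its lowest located minimum; all barriers here come from one level, B3LYP-D3(BJ)/def2-SVP, in the gas phase; a gap is called only where it is larger than 1.0 kcal/mol; for the free energies every molecule counts as an ideal gas at 1 atm and 298.15 K.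

In electronic energy, the trimethylsiloxy member has a barrier of 41.3 kcal/mol and the difluoromethyl member one of 42.4 kcal/mol: the trimethylsiloxy member has the lower barrier, by 1.1 kcal/mol.

For the trimethylsiloxy member the barrier in free energy is 36.9 kcal/mol, for the difluoromethyl member it is 37.7 kcal/mol; with 0.8 kcal/mol between the two, the barriers are too close to call.

The trimethylsiloxy member's barrier moves by -4.4 kcal/mol from electronic energy to free energy, the difluoromethyl member's by -4.7 kcal/mol; the difluoromethyl member's barrier less the trimethylsiloxy member's makes a gap of +1.1 kcal/mol before the change and of +0.8 kcal/mol after, a move of 0.3 kcal/mol.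

Across 269 counted pairs of 190 reactions in this class, the sizes of the moves have these medians: 4.3 kcal/mol for a barrier, 0.2 kcal/mol for a gap; for eight of ten gaps the move is 0.5 kcal/mol or less; of the 63 pairs whose gap is called in electronic energy, the order in free energy is the same in 36, the reverse in none and too close to call in 27; this pair is one of those counted.

Where a further pair of the class comes in, the gap in free energy is usually found within 0.5 kcal/mol of the gap in electronic energy; the barriers themselves move at least twice as far: 4.3 kcal/mol in the median against 0.2 kcal/mol; what is counted is what the change of the kind of energy does to a pair's gap, not the error of the harmonic treatment.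

Here the gap moves by 0.3 kcal/mol, which is within the allowance of 0.5 kcal/mol; the pair's order, called in electronic energy, comes too close to call in free energy.

How often such an estimate holds was counted on some computed cases of the class; for further cases it may hold less often.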